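`C/[N+:1]([CH2-:9])=[CH:5]/[C:10](C)=[O:3].C[C:7]#[C:8]c1ncco1`

Can you take me through this step between the ylide and the alkyne, and tell me what becomes of its barrier between two kinds of calculation?

The bonds to make are C5-C8 and C9-C7 in `C/[N+:1]([CH2-:9])=[CH:5]/[C:10](C)=[O:3].C[C:7]#[C:8]c1ncco1>>C[N:1]1[CH2:9][C:7](C)=[C:8](c2ncco2)[C@@H:5]1[C:10](C)=[O:3]`, and the drawing marks none for breaking. As drawn, from left to right, this step is a 1,3-dipolar cycloaddition of an azomethine ylide to an alkyne.

Start with the ylide, `[CH2-:9]/[N+:1](C)=[CH:5]\[C:10](C)=[O:3]`. N1 carries a methyl group and the formal positive charge; it is double-bonded to C5 and single-bonded to C9, a methylene end with the formal negative charge. C5 carries one hydrogen and an acetyl group, in which C10 is the carbonyl carbon, double-bonded to O3 and bearing a methyl group.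

The alkyne, `C[C:7]#[C:8]c1ncco1`, has its triple bond between C7 and C8. C7 bears a methyl group. C8 bears an oxazole ring, joined through the ring carbon that stands between its nitrogen and its oxygen.

What is new in the product, `C[C:10](=[O:3])[C@H:5]1[C:8](c2ncco2)=[C:7](C)[CH2:9][N:1]1C`, is a five-membered ring of N1, C9, C7, C8 and C5, with no formal charges left. The triple bond between C7 and C8 is now a double bond inside that ring, with the methyl group on C7 and the oxazole on C8. C9 is a ring methylene, N1 a ring nitrogen with three single bonds, and C5 a stereocentre bearing its hydrogen and the acetyl group.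

Electronic energies in the gas phase, barriers from the complex of the two partners; both levels on geometries from B3LYP-D3(BJ)/def2-SVP. From B3LYP-D3(BJ)/def2-SVP to B3LYP-D3(BJ)/def2-TZVP this step's barrier goes from 13.1 kcal/mol to 13.7 kcal/mol: by +0.6 kcal/mol. The moves of 37 steps computed alike in its class have the median +0.7 kcal/mol; the middle eight tenths reach from +0.2 kcal/mol to +1.1 kcal/mol: this step lies inside that span. For a next step of this class computed alike, add the class's median to its barrier at B3LYP-D3(BJ)/def2-SVP and allow 0.5 kcal/mol either way for the barrier at B3LYP-D3(BJ)/def2-TZVP: among the steps counted the allowance covered eight of ten or more. Taken as it is, this step's barrier at B3LYP-D3(BJ)/def2-SVP misses the one at B3LYP-D3(BJ)/def2-TZVP by 0.6 kcal/mol; after the median is added the sum, 13.8 kcal/mol, stands 0.1 kcal/mol away, within the allowance. This step belongs to the 37 steps counted.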